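Student: What happens to these two molecules along the reaction path?

Tutor: Let us begin with what the drawing itself tells us, before any number comes in. Here is the step: `Fc1ccc([C:9]#[N+:3][CH2-:7])cc1.C[C:6]#[CH:5]>>C[C:6]1=[CH:5][CH2:7][N:3]=[C:9]1c1ccc(F)cc1`. In the left-hand molecule, C9 carries the fluorophenyl ring, with the fluorine on the ring carbon opposite C9, and a triple bond joins C9 to N3. N3 carries the formal positive charge. Its other neighbour is C7, a methylene end with the formal negative charge. In the second molecule, C6 carries the methyl group and C5 carries one hydrogen, and a triple bond joins them.

The step drawn here, read from left to right, is a 1,3-dipolar cycloaddition of a nitrile ylide to an alkyne.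

Two bonds form, C9-C6 and C7-C5. C9-C6 joins the carbon with the fluorophenyl ring to the carbon with the methyl group. C7-C5 joins the methylene end to the carbon with the hydrogen. The drawn product holds a five-membered ring, with the methyl group still on its carbon and the fluorophenyl ring still on its own. In that ring C7 stands between N3 and C5, and C9 stands between N3 and C6. A double bond links N3 and C9 in the drawn product, and another links C6 and C5.

Two conventions come next. The setting, unless another is named: electronic energy, B3LYP-D3(BJ)/def2-SVP, the gas phase, with a barrier measured from the complex of the two partners. Bond orders are Wiberg bond orders in the IAO basis.

Look at the atoms C9 with C6 and C7 with C5: at 2% of the stretch of the path in which the bonds change, the electronic energy at B3LYP-D3(BJ)/def2-SVP in the gas phase is 8.3 kcal/mol above the complex of the two partners, with C9-C6 at 2.74 Å (bond order 0.06), C7-C5 at 2.76 Å (0.06).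

Where does the transition state lie? The transition state lies at 27% of the stretch of the path in which the bonds change. How far have the bond changes come there? Judged by how far the bond changes have come at the transition state, 20% on average (under 40% early, over 60% late), the transition state is early; the per cent of the stretch says where it lies on the way, which is another measure. How high does it stand? The climb comes out as a barrier of 12.5 kcal/mol in electronic energy above the complex of the two partners at B3LYP-D3(BJ)/def2-SVP in the gas phase. Beside it stands a barrier of 14.0 kcal/mol in electronic energy above the complex of the two partners at ωB97M-V/def2-TZVP//B3LYP-D3(BJ)/def2-SVP in the gas phase. Along the path the bonds change in one stage.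

Turn now to C9-C6 and C7-C5 once more: at 96% of the stretch of the path in which the bonds change, the electronic energy at B3LYP-D3(BJ)/def2-SVP in the gas phase is 64.9 kcal/mol below the complex of the two partners, with C9-C6 at 1.74 Å (bond order 0.95), C7-C5 at 1.52 Å (1.01).

The point at 96% of that stretch is not the path's end: its energy stands 20.1 kcal/mol above the minimum at the product end of the path. The calculation gives a reaction energy of -85.0 kcal/mol in electronic energy between the minima at the two ends of the path at B3LYP-D3(BJ)/def2-SVP in the gas phase.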